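In the reaction `C/[N:7]=[C:5](\c1ccoc1)[O:6][c:2]1ccccc1>>C[N:7]([C:5](c1ccoc1)=[O:6])[c:2]1ccccc1`, C2-N7 has to be made and C2-O6 has to be broken. As drawn, from left to right, this step is a Chapman rearrangement.

What is the reactant? It is a phenyl imidate built on a furan ring. C5 has three neighbours: O6, N7 and a carbon of the furan ring, one atom removed from the furan oxygen. The furan ring is five-membered, with one oxygen among its ring atoms. C5-N7 is drawn as a double bond, and N7 also carries a methyl group. O6 links C5 to C2.

What sits at C2? C2 is a carbon of a six-membered phenyl ring that has no substituent other than O6. Its two ring neighbours stay bonded to it on both sides of the reaction, and the phenyl group passes from O6 to N7 as a whole.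

What happens between C5 and its two heteroatoms? C5-N7 drops to a single bond. O6-C5 rises to a double bond. C5 keeps both of these atoms and keeps the furan ring.

Does anything else change? No hydrogen changes place, and the furan ring and the methyl group have no bond on the list of changes. Reactant and product are isomers.

What is new in the product? It is a tertiary amide, with C2-N7 as its new single bond and O6-C5 as its new double bond. N7 now bears the methyl group, the phenyl ring and C5, and O6 is the carbonyl oxygen, bonded to C5 alone.

The geometries come from B3LYP-D3(BJ)/def2-SVP; the barriers, electronic energies in the gas phase, count from the reactant at its lowest located minimum. -3.1 kcal/mol: by so much this step's barrier moves from M06-2X/def2-TZVP, 43.8 kcal/mol, to ωB97M-V/def2-TZVP, 40.7 kcal/mol. In its class, 117 steps computed alike, the same change comes to -3.1 kcal/mol in the median and to between -3.9 kcal/mol and -2.7 kcal/mol in eight of ten: this step lies inside that span. What to allow for on a next step of this class computed alike: 0.8 kcal/mol around the barrier at M06-2X/def2-TZVP with the class's median added, as in eight of ten or more of these steps. For this step the sum is 40.7 kcal/mol and the barrier at ωB97M-V/def2-TZVP 40.7 kcal/mol: 0.0 kcal/mol apart, within the allowance; taken as it is, the barrier at M06-2X/def2-TZVP misses that at ωB97M-V/def2-TZVP by 3.1 kcal/mol; this step is itself among the 117 steps counted.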